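The forecaster had the two drawn molecules, the list of bonds that change, and the name of the method. It had no energy, no geometry and no bond order from the calculation.

What do the drawings show? To name the molecules, partner A is `C[Si](C)(C)[CH:7]=[N+:6]=[N-:2]`, which bears N2, N6 and C7, and partner B is `C[C:5]1=[CH:4]C1`, which bears C4 and C5. In partner A, the carbon C7 carries a trimethylsilyl group and one hydrogen and is joined to N6, which is joined to the terminal nitrogen N2. Partner B is a ring of three carbons with a double bond from C5 to C4, and C5 bears a methyl group. C7-C5 forms and N2-C4 forms, so the product `C[C@@]12C[C@@H]1N=N[C@@H]2[Si](C)(C)C` holds a new ring of five atoms joined along one edge to the old ring of three.

How high would the barrier be? The forecaster reasoned that the tension stored in the small ring's double bond would be released as C4 and C5 pyramidalize, so that the barrier should lie under that of an ordinary alkene. It thought that the methyl group on C5 would stand somewhat in the way of C7 and would count slightly against this orientation. The forecaster concluded that the climb from the complex should be somewhat above that of the unsubstituted pair.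

How long would the two new bonds be at the saddle point? The forecaster argued that the silyl group should make C7 the more nucleophilic end of partner A. It expected the carbon-carbon contact to be the shorter of the two and the nitrogen-carbon contact the longer.

Where on the path would the saddle point lie? The forecaster reasoned that a reaction releasing energy over a low barrier should reach its saddle point while the two partners are still apart. It expected both contacts to be long and the transition state to be early.

Now the calculation, beginning with geometry. The reacting atoms form a ring of five atoms at the saddle point. The optimised structure has a C7-C5 distance of 2.27 Å at the transition state. On this carbon-carbon contact, the forecast of 2.25 Å for C7-C5 is 0.02 Å shorter than the calculated value and counts as a hit. For scale, the finished bond shows a C7-C5 distance of 1.52 Å at the product end of the path.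

The other contact joins nitrogen to carbon. Here the saddle point shows an N2-C4 distance of 2.34 Å at the transition state. The forecast of 2.55 Å for N2-C4 is 0.21 Å longer than the calculated value. At the far end stands an N2-C4 distance of 1.45 Å at the product end of the path.

What does it cost to get there? A convention is needed: unless something else is named, an energy here is an electronic energy at ωB97M-V/def2-TZVP on geometries from B3LYP-D3(BJ)/def2-SVP in the gas phase, and a barrier is counted from the complex of the two partners. One way to count starts from the free molecules, and there the 15.8 kcal/mol of electronic energy to distort partner A, the 9.2 kcal/mol of electronic energy to distort partner B and the electronic interaction energy of -15.4 kcal/mol between them add up to the barrier of 9.6 kcal/mol in electronic energy above the separated molecules at B3LYP-D3(BJ)/def2-SVP in the gas phase. Between the two shares, the electronic distortion energy of partner B at B3LYP-D3(BJ)/def2-SVP in the gas phase, 9.2 kcal/mol, is smaller than that of partner A, 15.8 kcal/mol. The whole step comes with a reaction energy of -51.5 kcal/mol in electronic energy between the minima at the two ends of the path at ωB97M-V/def2-TZVP//B3LYP-D3(BJ)/def2-SVP in the gas phase. Counted from the complex, the calculation finds a barrier in electronic energy above the complex of the two partners at ωB97M-V/def2-TZVP//B3LYP-D3(BJ)/def2-SVP in the gas phase that comes to 18.0 kcal/mol. As to that height, the blind forecast of 8.0 kcal/mol for the barrier in electronic energy above the complex of the two partners at ωB97M-V/def2-TZVP//B3LYP-D3(BJ)/def2-SVP in the gas phase lies 10.0 kcal/mol under the calculated value.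

How far have the bonds come at the top? One definition is due: by bond order is meant the Wiberg bond order in the IAO basis, by charge the IAO charge, at B3LYP-D3(BJ)/def2-SVP. For the two new bonds, C7-C5 stands at 31% of its change in bond order at the transition state, and N2-C4 stands at 25% of its change in bond order. Between these two, the bond order of C7-C5 at the transition state, 0.31, and that of N2-C4, 0.26, are about the same. The double bond of partner B appears as C5-C4 with a bond order of 1.56 at the transition state. Inside partner A the analysis has C7-N6 with a bond order of 1.33 and N6-N2 with a bond order of 2.28. Across the forming pair, on average the two forming bonds stand at 28% of their change in bond order. On the position of the saddle point along the path, the blind forecast that the transition state would be early holds: this is an early transition state.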